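In `C/[N:5]=[N+:1](\C)[N-:8]C(=O)C(F)(F)F.C=CC[CH:4]=[CH2:9]>>C=CC[C@@H:4]1[N:5](C)[N:1](C)[N:8](C(=O)C(F)(F)F)[CH2:9]1`, N5-C4 and N8-C9 have to be made, and N5-N1 and C4-C9 each drop to a single bond.

As drawn, from left to right, this step is a 1,3-dipolar cycloaddition of an azimine to an alkene.

What does the azimine bring? The azimine `C/[N:5]=[N+:1](\C)[N-:8]C(=O)C(F)(F)F` is an open chain of three nitrogen atoms, N5, N1 and N8. N5 carries a methyl group and stands at the end of the chain, double-bonded to the middle atom N1. N1 carries a second methyl group and the formal positive charge. N8, at the other end, carries the formal negative charge and a trifluoroacetyl group: a carbonyl carbon bearing a trifluoromethyl group.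

What does the alkene bring? In the alkene `C=CC[CH:4]=[CH2:9]`, the double bond that reacts is C4-C9. C9 is a methylene end with two hydrogens. C4 bears one hydrogen and an allyl group, whose own carbon-carbon double bond lies outside the labelled atoms.

Which atom meets which? N5, the methyl-bearing end of the chain, bonds to C4, the carbon with the allyl group. N8, the acylated end, bonds to C9, the methylene end.

What is new in the product `C=CC[C@@H:4]1[N:5](C)[N:1](C)[N:8](C(=O)C(F)(F)F)[CH2:9]1`? It contains a five-membered ring of C4, N5, N1, N8 and C9. C4 is now a stereocentre, and the formal charges on N1 and N8 are gone.

The two barriers are taken from the separated molecules; one level serves throughout, B3LYP-D3(BJ)/def2-SVP in the gas phase, for geometries and harmonic frequencies too; in this class two molecules meet at the saddle point. This step's numbers are for its endo transition state.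

No vibration is ever at rest; what all of them keep at absolute zero is the zero-point energy, and its change enters the barrier.

This step's barrier is 5.3 kcal/mol in electronic energy and 7.3 kcal/mol with zero-point energy: a correction of +2.0 kcal/mol.

Counted over 198 of the class's steps, the correction has a median of +1.6 kcal/mol; the middle four fifths reach from +1.2 kcal/mol to +2.0 kcal/mol; the step told here lies at the upper end of that range.

With 1.6 kcal/mol added, the electronic barrier met the barrier with zero-point energy within 0.4 kcal/mol in at least four of five counted steps; the same serves for a further step of the class.

Tried on this step: 5.3 kcal/mol and 1.6 kcal/mol add up to 6.9 kcal/mol; the calculation gives 7.3 kcal/mol: 0.4 kcal/mol off, inside the margin.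

How often such an estimate holds was counted on some computed cases of the class; for further cases it may hold less often.

B3LYP-D3(BJ)/def2-SVP puts this step's electronic barrier too low: on the same geometries ωB97M-V/def2-TZVP gives 14.8 kcal/mol.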